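Study notes, one step, so I can find it again: `COc1cccc(/[CH:9]=[CH:3]\[CH2:2][SiH3:7])c1>>COc1cccc([C@@H:9]([CH:3]=[CH2:2])[SiH3:7])c1`.

Straight off the drawing: C2 is a methylene carrying the silyl group, whose silicon is Si7, and C2 is joined to C3. C3 is double-bonded to C9, and C9 carries the aromatic ring, which has a methoxy group meta to the chain. So the silicon starts at one end of a three-carbon unit and finishes at the other end, on the carbon bearing the ring.

As drawn, from left to right, this step is a 1,3-silyl shift of an allylsilane.

Bookkeeping for everything below: by bond order is meant the Wiberg bond order in the IAO basis, by charge the IAO charge, at B3LYP-D3(BJ)/def2-SVP.

Now the bonds. Si7-C9 forms and Si7-C2 breaks. C3-C9 drops to a single bond, and C2-C3 rises to a double bond. Questions to keep open: does silicon let go of C2 before it takes hold of C9? Where does the saddle point lie between the two ends? What happens to the charge on silicon and on the two carbons it moves between?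

Distances come first. The optimised saddle point has lengths of 2.40 Å for Si7-C9 and 2.41 Å for Si7-C2 at the transition state. For scale, the reactant end has Si7-C2 at 1.90 Å at the reactant end of the path, and the product end has Si7-C9 at 1.91 Å at the product end of the path.

The distances look even, so how far has each bond come? The two silicon-carbon contacts carry an Si7-C9 bond order of 0.22 at the transition state and an Si7-C2 bond order of 0.22. Measured against each bond's own change, Si7-C9 stands at 22% of its change in bond order, while Si7-C2 stands at 76% of its change in bond order. In sequence, along the path Si7-C9 lags behind Si7-C2. Even so, along the path the bonds change in one stage. On average the two forming and breaking bonds stand at 49% of their change in bond order at the transition state, and the saddle point is central.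

In the carbon chain the saddle point has a C2-C3 bond order of 1.29 at the transition state and a C3-C9 bond order of 1.22.

Charges next, each atom beside its own starting value. The reactant end has 0.64 e on Si7 at the reactant end of the path, and the saddle point has 0.74 e on Si7 at the transition state. For the carbon being left, the reactant has -0.51 e on C2 at the reactant end of the path, and the saddle point has -0.42 e on C2 at the transition state. For the carbon being reached, the reactant has -0.16 e on C9 at the reactant end of the path, and the saddle point has -0.26 e on C9 at the transition state.

Last, how high is the climb, and where does the step end? Convention: unless something else is named, an energy here is an electronic energy at ωB97M-V/def2-TZVP on geometries from B3LYP-D3(BJ)/def2-SVP in the gas phase, and a barrier is counted from the minimum at the reactant end of the path. The calculation puts the saddle point at a 47.5 kcal/mol barrier in electronic energy above the minimum at the reactant end of the path at ωB97M-V/def2-TZVP//B3LYP-D3(BJ)/def2-SVP in the gas phase. The two ends of the step are separated by a 2.8 kcal/mol reaction energy in electronic energy between the minima at the two ends of the path at ωB97M-V/def2-TZVP//B3LYP-D3(BJ)/def2-SVP in the gas phase.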